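`C1[C@@H]2[C@H]1[O:7][CH2:9][O:4]2`

The forecaster's first thought, as I retell it: both hydrogens on C9 should leave as one molecule of dihydrogen. I start from `C1[C@@H]2[C@H]1[O:7][CH2:9][O:4]2`. C9 sits between O7 and O4 and carries H9a and H9b. The products are `C1[C@@H]2[C@H]1[O+:7]=[C-:9][O:4]2` and `[H][H]`. I read off the changes. C9-H9a breaks. C9-H9b breaks. H9a-H9b forms. C9 ends with two neighbours only, both of them oxygen atoms.

Now the reasoning toward the barrier. The forecaster reasoned that the two oxygens would stabilise the divalent carbon by donating their lone pairs into its vacant orbital. It reasoned that this donation should pull the barrier down. The forecaster argued that two ordinary, strong bonds from carbon to hydrogen would have to go while a single new bond arrives through a tight three-membered arrangement. The forecaster thought the fused cyclopropane ring would matter hardly at all, being remote from C9. From all this it expected a high barrier.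

Next, the geometry. The forecaster pictured an unsymmetrical transition state. It expected one hydrogen to stay close to carbon, and it expected the other to have moved toward its partner. By its committed guesses, H9a should be the hydrogen that stays near C9 and H9b the one that departs.

Then the position. The forecaster reasoned backward from the reverse reaction, the insertion of a stabilised carbon centre into dihydrogen. It thought that centre would be reluctant. It expected the saddle point to be late.

I move on to the calculation. I take the lengths one bond at a time. I begin with H9a. The optimised reactant has C9-H9a measuring 1.11 Å at the reactant end of the path. At the saddle point I find C9-H9a measuring 1.79 Å at the transition state. On this distance, the forecast of 1.24 Å for C9-H9a is 0.55 Å shorter than the calculated value.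

Now H9b. It starts with C9-H9b measuring 1.10 Å at the reactant end of the path. The saddle point geometry shows C9-H9b measuring 1.16 Å at the transition state. The forecast of 1.62 Å for C9-H9b is 0.46 Å longer than the calculated value.

The new bond is next. The two hydrogens stand with H9a-H9b measuring 1.14 Å, against H9a-H9b measuring 0.76 Å at the product end of the path. I check the nature of the stationary point: it has a single imaginary frequency of 1334i cm-1. In that motion, of the stretching of the three forming and breaking bonds in the imaginary mode, H9a-H9b makes up 72%.

I need an energy now, and I fix the convention: energies are given in electronic energy at ωB97M-V/def2-TZVP//B3LYP-D3(BJ)/def2-SVP in the gas phase, unless something else is named, and a barrier is counted from the minimum at the reactant end of the path. The climb from the acetal comes out as a barrier of 84.8 kcal/mol in electronic energy above the minimum at the reactant end of the path at ωB97M-V/def2-TZVP//B3LYP-D3(BJ)/def2-SVP in the gas phase. For the height, the blind forecast of 80.0 kcal/mol for the barrier in electronic energy above the minimum at the reactant end of the path at ωB97M-V/def2-TZVP//B3LYP-D3(BJ)/def2-SVP in the gas phase lies 4.8 kcal/mol under the calculated value.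

One question is left: where along the path does the saddle point sit? I want bond orders for that. A word on terms: by bond order is meant the Wiberg bond order in the IAO basis, by charge the IAO charge, at B3LYP-D3(BJ)/def2-SVP. I go through the three bonds. For H9a, C9-H9a has covered 39% of the way to its product bond order at the transition state. For H9b, C9-H9b has covered 25% of the way to its product bond order. For the pair of hydrogens, H9a-H9b has covered 22% of the way to its product bond order. Over the set, on average the three forming and breaking bonds stand at 29% of their change in bond order. As to the place of the saddle point, the blind forecast that the transition state would be late does not hold: the saddle point is early.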